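`CC/[CH:8]=[N+:3](/C)[O-:9].C/[CH:1]=[CH:5]\C(F)(F)F`

Let us start with what is drawn on the board. On the nitrone, C8 carries an ethyl group and a hydrogen, N3 carries a methyl group, and O9 is bonded to N3. On the alkene, C1 carries a methyl group and C5 a trifluoromethyl group, and these two groups stand cis to each other. We write the step out: `CC/[CH:8]=[N+:3](/C)[O-:9].C/[CH:1]=[CH:5]\C(F)(F)F>>CC[C@@H:8]1[N:3](C)[O:9][C@@H:5](C(F)(F)F)[C@H:1]1C`. The step drawn here, read from left to right, is a 1,3-dipolar cycloaddition of a nitrone to an alkene. Reading across the arrow, two bonds form, C8-C1 and O9-C5, and the new ring holds five atoms: C8, N3, O9, C5 and C1. C8-N3 and C1-C5 each drop to a single bond.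

From the structures one would expect the two new sigma bonds to outweigh the pi bonding consumed, so the step should be strongly downhill. The forecaster reasoned that three substituents on adjacent ring carbons would temper that somewhat. The forecaster judged that joining O9 to C5 would be only moderately favourable electronically. The cis alkene and the ethyl group on C8 should push the barrier up.

So how high is the climb? The setting, unless another is named: electronic energy, ωB97M-V/def2-TZVP//B3LYP-D3(BJ)/def2-SVP, the gas phase, with a barrier measured from the separated molecules. The calculation gives a 14.9 kcal/mol barrier above the separated molecules, in electronic energy at ωB97M-V/def2-TZVP//B3LYP-D3(BJ)/def2-SVP in the gas phase. The blind forecast of 16.0 kcal/mol for the barrier in electronic energy above the separated molecules at ωB97M-V/def2-TZVP//B3LYP-D3(BJ)/def2-SVP in the gas phase came out 1.1 kcal/mol too high, which counts as a hit.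

From where do we count that climb? The separated molecules are one zero, and the complex of the two partners is another. We look at the geometry's own level for the gap between them. Counted from the complex of the two partners the barrier in electronic energy at B3LYP-D3(BJ)/def2-SVP in the gas phase is 7.5 kcal/mol higher than counted from the separated molecules. One caution: in a basis of this size each partner borrows the other's basis functions once the two are close, which lowers the complex and the transition state by a few kcal/mol against the separated molecules (basis-set superposition). Now we go back to the setting we started from, and to the same complex. The climb from it comes out as a 19.6 kcal/mol barrier above the complex of the two partners, in electronic energy at ωB97M-V/def2-TZVP//B3LYP-D3(BJ)/def2-SVP in the gas phase.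

Next we hold the geometries fixed and change only the method. On the geometries optimised at B3LYP-D3(BJ)/def2-SVP, the saddle point's and those of the minima on both sides, the barrier in electronic energy above the separated molecules in the gas phase comes to 8.0 kcal/mol at B3LYP-D3(BJ)/def2-SVP, 17.1 kcal/mol at B3LYP/6-31G(d), 13.0 kcal/mol at PBE0-D3(BJ)/def2-TZVP, 10.1 kcal/mol at ωB97X-D/def2-SVP and 14.9 kcal/mol at ωB97M-V/def2-TZVP. We take the shifts one at a time against the geometry's own level. In electronic energy in the gas phase, the change from B3LYP-D3(BJ)/def2-SVP to ωB97X-D/def2-SVP//B3LYP-D3(BJ)/def2-SVP raises the barrier, counted from the separated molecules, by 2.1 kcal/mol; in electronic energy in the gas phase, the change from B3LYP-D3(BJ)/def2-SVP to PBE0-D3(BJ)/def2-TZVP//B3LYP-D3(BJ)/def2-SVP raises the barrier, counted from the separated molecules, by 5.0 kcal/mol. Our third line on the board says that in electronic energy in the gas phase, the change from B3LYP-D3(BJ)/def2-SVP to B3LYP/6-31G(d)//B3LYP-D3(BJ)/def2-SVP raises the barrier, counted from the separated molecules, by 9.1 kcal/mol.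

Where does the step lead? We write down a reaction energy of -20.2 kcal/mol between the minima at the two ends of the path, in electronic energy at B3LYP-D3(BJ)/def2-SVP in the gas phase. We add a reaction energy of -25.4 kcal/mol between the minima at the two ends of the path, in electronic energy at ωB97M-V/def2-TZVP//B3LYP-D3(BJ)/def2-SVP in the gas phase. We also have a reaction energy of -31.3 kcal/mol between the separate, relaxed molecules of the two sides, in electronic energy at ωB97M-V/def2-TZVP//B3LYP-D3(BJ)/def2-SVP in the gas phase. The blind forecast of -29.0 kcal/mol for the reaction energy in electronic energy between the separate, relaxed molecules of the two sides at ωB97M-V/def2-TZVP//B3LYP-D3(BJ)/def2-SVP in the gas phase came out 2.3 kcal/mol too high.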